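Exam question: follow the step `Cc1ccc(/[N:3]=[CH:2]/[CH:7]=[N+:8]=[N-:4])cc1>>Cc1ccc(-[n:3]2[cH:2][cH:7][n:8][n:4]2)cc1` along its path from the reactant end to the product end, and state where its transition state lies and how high its barrier is.

Answer. Start with what is drawn. N3 bears an aryl ring with a methyl group at the position opposite the attachment, and this aryl group is drawn on N3 in both structures. N3 is double-bonded to C2, C2 carries one hydrogen and is joined by a single bond to C7, and C7 also carries one hydrogen. C7 holds the diazo group: it is double-bonded to N8, which is double-bonded to the terminal N4. N8 has a formal positive charge and N4 a formal negative charge. The atoms N3, C2, C7, N8 and N4 thus form an open chain, with the aryl-bearing nitrogen at one end and the terminal diazo nitrogen at the other. As drawn, from left to right, this step is a ring closure of an alpha-diazoimine to a 1,2,3-triazole. The product as drawn holds a ring of five atoms and carries no formal charges. The new bond is N3-N4, which joins the two ends of the chain. C2-C7 is drawn single in the reactant, N3-C2 and N8-N4 are drawn double there, and in the product each of them is a ring bond.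

For the energies, unless something else is named, an energy here is an electronic energy at B3LYP-D3(BJ)/def2-SVP in the gas phase, and a barrier is counted from the minimum at the reactant end of the path. For the bond changes, by bond order is meant the Wiberg bond order in the IAO basis. The bond to look at is N3-N4: 25% into the stretch of the path in which the bonds change, the electronic energy at B3LYP-D3(BJ)/def2-SVP in the gas phase stands at 7.2 kcal/mol above the minimum at the reactant end of the path; N3-N4 is 2.34 Å long (bond order 0.27).

Where does the transition state lie? The transition state lies at 31% of the stretch of the path in which the bonds change.

How far has the bond change come at that saddle point? Judged by how far the bond change has come at the transition state, 21% (under 40% early, over 60% late), the transition state is early; the per cent of the stretch says where it lies on the way, which is another measure.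

How high is the barrier? The path has a barrier in electronic energy above the minimum at the reactant end of the path at B3LYP-D3(BJ)/def2-SVP in the gas phase that comes to 7.2 kcal/mol. Beside it stands a barrier in electronic energy above the minimum at the reactant end of the path at ωB97M-V/def2-TZVP//B3LYP-D3(BJ)/def2-SVP in the gas phase that comes to 9.5 kcal/mol.

At what point of the stretch does the new bond reach half of its change? N3-N4 reaches half of its change at 63% of the stretch of the path in which the bonds change. Along the path the bonds change in one stage.

The bond to look at again is N3-N4: 75% into the stretch of the path in which the bonds change, the electronic energy at B3LYP-D3(BJ)/def2-SVP in the gas phase stands at 0.8 kcal/mol above the minimum at the reactant end of the path; N3-N4 is 1.74 Å long (bond order 0.81). The point at 75% of that stretch is not the path's end: its energy stands 19.6 kcal/mol above the minimum at the product end of the path. The step as a whole has a reaction energy in electronic energy between the minima at the two ends of the path at B3LYP-D3(BJ)/def2-SVP in the gas phase that comes to -18.8 kcal/mol.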